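The forecaster could see the structures, the bonds that change, the level and the medium. It could see no number of the calculation.

The reaction as drawn is `C1CO[B-:3]([CH3:5])([O:1][OH:7])O1>>C1CO[B-:3]([O:1][CH3:5])([OH:7])O1`. As drawn, from left to right, this step is a 1,2-shift of a carbon group from boron to oxygen in the hydroperoxide adduct of a boronic ester or a borane, the kind of step met in its oxidation.

What can be read off the drawing? The reactant holds a five-membered ring of boron, two oxygens and two carbons, with a formal negative charge on boron. Outside the ring, B3 bears the methyl carbon C5 and the oxygen O1, and O1 is joined to the hydroxyl oxygen O7. Boron has four neighbours on either side of the arrow: three oxygens and a carbon in the reactant, four oxygens in the product. The ring stays as drawn, and none of its bonds changes. C5-O1 forms and B3-O7 forms, while C5-B3 breaks and O1-O7 breaks.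

How hard should this step be? The forecaster reasoned that the two ring oxygens would make the anion less willing to push the methyl group out. It reasoned that a methyl group would migrate poorly since it could not stabilize a bridging, partially cationic carbon well. Both factors should raise the barrier. The forecaster argued that the weak oxygen-oxygen bond would give a large pull. The surrounding medium should also stabilize a charge-separated transition state. The forecaster concluded that the step should be accessible and put a figure on the barrier.

What should the transition state look like? The forecaster pictured one coupled shift with C5 bridged between boron and oxygen. It assumed that O7 would add to boron as C5 left. It expected a nearly symmetric bridge with a slightly longer distance to oxygen. The forecaster judged the bond changes to be spread evenly with the carbon midway across. It concluded that the transition state would be central.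

What do the two bonds at C5 measure in the calculation? On the oxygen side, the optimised path has C5-O1 at 1.40 Å at the product end of the path and C5-O1 at 2.07 Å at the transition state. The forecast of 2.05 Å for C5-O1 is 0.02 Å shorter than the calculated value and counts as a hit.

On the boron side, the calculation has C5-B3 at 1.62 Å at the reactant end of the path and C5-B3 at 1.85 Å at the transition state. The forecast of 1.95 Å for C5-B3 is 0.10 Å longer than the calculated value and counts as a hit.

What of the two bonds at O7? The oxygen-oxygen bond appears with O1-O7 at 1.46 Å at the reactant end of the path and O1-O7 at 1.94 Å at the transition state. The contact between O7 and boron shows B3-O7 at 2.71 Å and B3-O7 at 1.47 Å at the product end of the path.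

How far has each bond come? Bond orders are Wiberg bond orders in the IAO basis and charges are IAO charges, at B3LYP-D3(BJ)/ma-def2-SVP (with p functions on hydrogen). C5-O1 has covered 32% of the way to its product bond order at the transition state, and B3-O7 has covered 3% of the way to its product bond order. C5-B3 has covered 48% of the way to its product bond order, and O1-O7 has covered 55% of the way to its product bond order. The bond order of C5-B3 at the transition state, 0.48, and that of O1-O7, 0.46, are about the same. The bond order of B3-O7 at the transition state, 0.04, is smaller than that of C5-O1, 0.33. O1-O7 is further along than B3-O7 at the transition state. On average the four forming and breaking bonds stand at 34% of their change in bond order at the transition state, with a synchronicity of 0.67 at the transition state. The blind forecast that the transition state would be central does not hold: this is an early transition state. The bond changes are also spread less evenly than the forecaster judged.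

What form does the path take? The path runs in two stages through a single transition state, with no minimum between them. Along the path B3-O7 lags behind C5-B3. The guess that O7 would add to boron as C5 left does not hold: O7 adds later.

Where do the charges stand? The calculation sets O7 with a charge of -0.46 e at the reactant end of the path beside O7 with a charge of -0.82 e at the transition state. The methyl carbon appears as C5 with a charge of -0.55 e at the reactant end of the path and as C5 with a charge of -0.43 e at the transition state.

How high is the barrier? Barriers are counted from the reactant at its lowest located minimum; unless something else is named they are given in free energy (low modes after Grimme, 1 atm), in a conductor-like polarizable continuum model of water, at ωB97M-V/def2-TZVP//B3LYP-D3(BJ)/ma-def2-SVP (with p functions on hydrogen); the geometries were optimised in that medium too. Across the whole step the calculation has a -76.6 kcal/mol reaction energy in free energy (low modes after Grimme, 1 atm) between the separate, relaxed molecules of the two sides at ωB97M-V/def2-TZVP//B3LYP-D3(BJ)/ma-def2-SVP (with p functions on hydrogen) in a conductor-like polarizable continuum model of water. The climb comes out as a 30.2 kcal/mol barrier in free energy (low modes after Grimme, 1 atm) above the reactant at its lowest located minimum at ωB97M-V/def2-TZVP//B3LYP-D3(BJ)/ma-def2-SVP (with p functions on hydrogen) in a conductor-like polarizable continuum model of water. The blind forecast of 15.0 kcal/mol for the barrier in free energy (low modes after Grimme, 1 atm) above the reactant at its lowest located minimum at ωB97M-V/def2-TZVP//B3LYP-D3(BJ)/ma-def2-SVP (with p functions on hydrogen) in a conductor-like polarizable continuum model of water lies 15.2 kcal/mol under the calculated value.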